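A: Which alkene, E or Z, lies behind the lower barrier when the four-membered ring of `COC[C@H]1C=NC1` opens?

B: Start with the atoms. What does the labelled form, `COC[C@H:5]1[CH:3]=[N:4][CH2:8]1`, tell us?

A: C3 and N4 share the ring's double bond. C5 carries the methoxymethyl side chain, and C8 is the methylene carbon joined to both N4 and C5.

B: And what has to happen to those bonds?

A: C5-C8 breaks. C5-C3 rises to a double bond, N4-C8 rises to a double bond, and C3-N4 drops to a single bond. The ring is gone, and the open chain runs C5, C3, N4, C8, with the side chain on C5 and a methylene end at C8.

B: Then where is the fork? Both paths carry the same list of bond changes, and the atoms end up connected in the same way.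

A: The fork lies at the new double bond between C5 and C3, and it goes by name. The E-alkene path is `COC[C@H:5]1[CH:3]=[N:4][CH2:8]1>>COC/[CH:5]=[CH:3]/[N:4]=[CH2:8]`, ending in `C=N/C=C/COC`. The Z-alkene path is `COC[C@H:5]1[CH:3]=[N:4][CH2:8]1>>COC/[CH:5]=[CH:3]\[N:4]=[CH2:8]`, ending in `C=N/C=C\COC`.

B: Two questions, then. How far has the breaking bond come at each transition state, and how high is each barrier from the shared reactant?

A: Take C5-C8, the bond that breaks. The bond orders are of Wiberg's kind, in the IAO basis, at B3LYP-D3(BJ)/def2-SVP. C5-C8 stands at 42% of its change in bond order at the E-alkene transition state. C5-C8 stands at 44% of its change in bond order at the Z-alkene transition state.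

B: Now the heights.

A: What follows is electronic energy at ωB97M-V/def2-TZVP on geometries from B3LYP-D3(BJ)/def2-SVP in the gas phase wherever nothing else is named, with each barrier counted from the reactant at its lowest located minimum. In the calculation, going from the Z-alkene path to the E-alkene path lowers the barrier in electronic energy above the reactant at its lowest located minimum at ωB97M-V/def2-TZVP//B3LYP-D3(BJ)/def2-SVP in the gas phase by 2.6 kcal/mol, from 38.4 kcal/mol to 35.8 kcal/mol.

B: And the verdict between the two?

A: The E-alkene path is favoured over the Z-alkene path, of the paths computed.

B: What sets the two transition states apart? Begin with their place on the path.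

A: The transition state is central in both paths.

B: And the breaking bond, with the two paths side by side?

A: Side by side, the share of its change in bond order that C5-C8 has made at the Z-alkene transition state, 44%, and that at the E-alkene transition state, 42%, are about the same.

B: What about the two alkenes themselves, each measured against the ring?

A: For the overall step, the reaction energy in electronic energy between the separate, relaxed molecules of the two sides at ωB97M-V/def2-TZVP//B3LYP-D3(BJ)/def2-SVP in the gas phase on the Z-alkene path, -3.8 kcal/mol, and that on the E-alkene path, -4.1 kcal/mol, are about the same.

B: One more comparison: what do the two barriers look like from the geometry optimisation itself?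

A: The barrier in electronic energy above the reactant at its lowest located minimum at B3LYP-D3(BJ)/def2-SVP in the gas phase on the E-alkene path, 32.9 kcal/mol, is lower than that on the Z-alkene path, 35.1 kcal/mol.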